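My page holds one drawing: `CC[CH:5]=[N+:2]=[N-:6].C[C:3]#[CH:1]>>CC[C@@H:5]1[N:2]=[N:6][CH:1]=[C:3]1C`. The forecaster thought at once of a single concerted closure to a five-membered ring. The step drawn here, read from left to right, is a 1,3-dipolar cycloaddition of a diazo compound to an alkyne. Partner A is `CC[CH:5]=[N+:2]=[N-:6]`, which bears N2, C5 and N6, and partner B is `[CH:1]#[C:3]C`, which bears C1 and C3.

I read the labels with care and commit to them. C5 carries the ethyl group and one hydrogen. N2 is the middle atom of partner A, and N6 is its end. C3 carries the methyl group, and C1 is the end carbon with its hydrogen. Two bonds form: C5-C3 and N6-C1. C3-C1 drops to a double bond. C5-N2 drops to a single bond. The formal plus on N2 and the formal minus on N6 are gone in the product. The new ring runs C5, N2, N6, C1, C3, and it has five atoms. That reading stands, and I move on.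

Now the height of the climb. It reasoned that the ethyl group on C5 and the methyl group on C3 would come together across the forming bond. It thought this pairing should be the uncomfortable one. It judged that the electronic preference should run against the pairing as well, because the carbon end of partner A would normally seek the less substituted alkyne carbon. It expected a barrier above that of the opposite orientation. It reasoned further that two molecules joining into one should pay a cost in free energy for lost motion.

Then the shape. The forecaster pictured the carbon end of partner A leading the attack, and it expected C5-C3 to be shorter than N6-C1 at the saddle point. It reasoned that a strongly exergonic step should keep both forming bonds long. The forecaster concluded that the transition state should be early.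

I turn to the calculation and take the energies one at a time. What follows is free energy (low modes after Grimme, 1 atm) at ωB97X-D/def2-TZVP on geometries from B3LYP-D3(BJ)/def2-SVP in the gas phase, with each barrier counted from the separated molecules, wherever nothing else is named. Over the whole step I have a reaction energy that comes to -39.4 kcal/mol in free energy (low modes after Grimme, 1 atm) between the separate, relaxed molecules of the two sides at ωB97X-D/def2-TZVP//B3LYP-D3(BJ)/def2-SVP in the gas phase. What do the two partners pay to reach the saddle point? The electronic distortion energy of partner B at B3LYP-D3(BJ)/def2-SVP in the gas phase, 10.1 kcal/mol, is smaller than that of partner A, 16.3 kcal/mol. The 16.3 kcal/mol of electronic energy to distort partner A, the 10.1 kcal/mol of electronic energy to distort partner B and the electronic interaction energy of -13.0 kcal/mol between them add up to the barrier of 13.4 kcal/mol in electronic energy above the separated molecules at B3LYP-D3(BJ)/def2-SVP in the gas phase. I still need the figure in free energy. The calculation arrives at a barrier that comes to 31.1 kcal/mol in free energy (low modes after Grimme, 1 atm) above the separated molecules at ωB97X-D/def2-TZVP//B3LYP-D3(BJ)/def2-SVP in the gas phase. The blind forecast of 25.0 kcal/mol for the barrier in free energy (low modes after Grimme, 1 atm) above the separated molecules at ωB97X-D/def2-TZVP//B3LYP-D3(BJ)/def2-SVP in the gas phase was 6.1 kcal/mol too low.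

Now the geometry, one forming bond at a time. The saddle point carries a single imaginary frequency of 462i cm-1. The optimised structure shows C5-C3 measuring 2.27 Å at the transition state. The forecast of 2.25 Å for C5-C3 was 0.02 Å too short, which counts as a hit. In the closed ring I find C5-C3 measuring 1.50 Å at the product end of the path. I turn to the other new bond. Here I find N6-C1 measuring 2.31 Å at the transition state. The forecast of 2.45 Å for N6-C1 was 0.14 Å too long, which counts as a hit. The closed ring has N6-C1 measuring 1.42 Å at the product end of the path.

How far have the bonds come at the saddle point? By bond order is meant the Wiberg bond order in the IAO basis, by charge the IAO charge, at B3LYP-D3(BJ)/def2-SVP. I take the orbitals and the flow of charge on the way. The gap from the HOMO of partner B to the LUMO of partner A at B3LYP-D3(BJ)/def2-SVP, 6.1 eV, is smaller than the gap from the HOMO of partner A to the LUMO of partner B at B3LYP-D3(BJ)/def2-SVP, 7.0 eV. Partner A has given up 0.09 e of charge at the transition state, and partner B has taken up 0.09 e of charge at the transition state. Now the bonds themselves. The bond order of C5-C3 at the transition state, 0.29, and that of N6-C1, 0.26, are about the same. The old bonds of the framework sit at a bond order of 1.30 for C5-N2 at the transition state, a bond order of 2.57 for C3-C1 and a bond order of 2.28 for N2-N6. C5-C3 has made 29% of its change in bond order, and N6-C1 has made 23% of its change in bond order. The two forming bonds have made 26% of their change in bond order on average. The blind forecast that the transition state would be early holds: the saddle point is early.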